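The question is how high the barrier of this step is and how long the forming bond is at the saddle point: `c1cc(C(F)(F)F)c(c(-c2csc(n2)NC(c2ccc(N[c:9]3ncn[c:4](N4CCC4)[cH:8]3)cc2)=O)c1)F.[CH3:7]>>Fc1c(C(F)(F)F)cccc1-c1nc(sc1)NC(c1ccc(cc1)N[C:9]1[C@H:8]([CH3:7])[C:4](N2CCC2)N=CN=1)=O`.

The forecaster could see the structures and the bonds that change; it could see no number of the calculation. In kind, the step is an addition of a small carbon radical to a ring carbon of a six-membered aromatic ring. C7 is the carbon of the methyl radical, and C8 bears one hydrogen in the reactant. In the product, C8 bears that hydrogen and C7, and the bond C8-C7 is new.

The forecaster reasoned that C8 would become tetrahedral. It thought that the ring would lose its aromatic character. It also reasoned that the unpaired electron would spread over C4, the ring nitrogens and C9, but it was mistaken about the nitrogens: resonance puts the electron on C4, C9 and the carbon between those nitrogens. The amino lone pairs should add stabilisation, especially that of the azetidine nitrogen on C4. The forecaster judged that the new sigma bond would only partly repay the lost aromatic character, so the step should be exothermic but not strongly so. It thought that the methyl radical would be close to neutral in polarity. Polar help should therefore be small. The flanking substituents should hinder the attack only slightly. The forecaster reasoned that joining two species into one would cost translational and rotational entropy, and that this cost would add to the electronic barrier. It expected an early transition state, with the methyl group nearly planar and the ring only slightly puckered at C8. The forecaster concluded that the forming bond should therefore be long.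

Gas-phase free energy (298 K, 1 atm, low modes after Grimme) is meant, counted from the separated molecules. The coordinates and energies rest on OrbMol v2, a neural network potential.

Energies come next, and the step has a -4.0 kcal/mol reaction energy between the isolated, relaxed molecules of the two sides. The calculation arrives at an 18.7 kcal/mol barrier. The blind forecast of 17.0 kcal/mol for the barrier lies 1.7 kcal/mol under the calculated value. The path was followed from one initial conformer.

Now the geometry, beginning inside the ring, where the optimised structures have a C8-C4 distance of 1.40 Å at the reactant end, C8-C4 at 1.42 Å at the transition state and C8-C4 at 1.50 Å in the path's last minimum. On the other flank of the attacked carbon, the ring shows C9-C8 of length 1.39 Å at the reactant end, C9-C8 at 1.41 Å at the saddle and C9-C8 at 1.50 Å in the path's last minimum. The bond to the methyl carbon has a C8-C7 separation of 1.54 Å at the product end of the path and C8-C7 at 2.18 Å in the transition structure. The guess of 2.29 Å for C8-C7 is 0.11 Å longer than the calculated value. The potential approximates ωB97M-V/def2-TZVPD. To match DFT on similar steps, the energy of the separated reactants was raised by four tenths of a kcal/mol.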